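`C[C:5]1([CH:1]=O)C[CH:9]1[CH:8]=O`

Three bonds have to change places for this step to go. C5-C1 breaks, C9-C8 breaks, and C1-C8 forms as a new bond between the two aldehyde carbons. The starting material `C[C:5]1([CH:1]=O)C[CH:9]1[CH:8]=O` is a cyclopropane that carries a methyl group and an aldehyde group on C5 and a second aldehyde group on the neighbouring ring carbon C9. When both aldehyde carbons leave the ring and join each other, they depart as the dialdehyde `O=[CH:8][CH:1]=O`. What stays is `C[C:5]1=[CH:9]C1`, in which C5-C9 rises to a double bond inside the three-membered ring.

At the saddle point the reacting atoms C1, C5, C9 and C8 form a ring of four atoms. Two carbon-carbon single bonds are given up, and a cyclopropene is left. How high is the climb for such an exchange? And how much does the answer depend on the level at which the energy is taken?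

A word on the conventions comes in here: energies are given in electronic energy at B3LYP-D3(BJ)/def2-SVP in the gas phase, unless something else is named, and a barrier is counted from the minimum at the reactant end of the path. The saddle point and the minima on both sides of it were optimised at B3LYP-D3(BJ)/def2-SVP, and every other level is a single point on those geometries.

For the climb at the level of the geometries, the calculation finds a 93.3 kcal/mol barrier in electronic energy above the minimum at the reactant end of the path at B3LYP-D3(BJ)/def2-SVP in the gas phase. The products then lie at a reaction energy in electronic energy between the minima at the two ends of the path at B3LYP-D3(BJ)/def2-SVP in the gas phase that comes to 54.4 kcal/mol.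

What happens when the dispersion term is left out? The same step then has a 94.0 kcal/mol barrier in electronic energy above the minimum at the reactant end of the path at B3LYP/def2-SVP//B3LYP-D3(BJ)/def2-SVP in the gas phase. Put as a shift, at B3LYP-D3(BJ)/def2-SVP, in electronic energy, the D3(BJ) dispersion term moves the barrier, counted from the minimum at the reactant end of the path, by 0.7 kcal/mol, which counts as about the same. Across the step, this level yields a reaction energy in electronic energy between the minima at the two ends of the path at B3LYP/def2-SVP//B3LYP-D3(BJ)/def2-SVP in the gas phase that comes to 53.7 kcal/mol.

What does the third level make of the same saddle point? Here the computed result is a 95.5 kcal/mol barrier in electronic energy above the minimum at the reactant end of the path at ωB97M-V/def2-TZVP//B3LYP-D3(BJ)/def2-SVP in the gas phase. Its companion number for the whole step is a reaction energy in electronic energy between the minima at the two ends of the path at ωB97M-V/def2-TZVP//B3LYP-D3(BJ)/def2-SVP in the gas phase that comes to 55.1 kcal/mol. As for the shift in the climb, set against B3LYP-D3(BJ)/def2-SVP, ωB97M-V/def2-TZVP//B3LYP-D3(BJ)/def2-SVP raises the barrier, counted from the minimum at the reactant end of the path, by 2.2 kcal/mol, both in electronic energy in the gas phase.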